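The groups on and next to the reacting atoms can be read straight off the reaction as drawn: `C/[N+:4]([CH2-:2])=[CH:5]/C.C/[CH:9]=[CH:8]/OC(F)(F)F>>C[N:4]1[CH2:2][C@H:8](OC(F)(F)F)[C@@H:9](C)[C@@H:5]1C`. In the ylide partner, `[CH2-:2]/[N+:4](C)=[CH:5]\C`, N4 carries a methyl group and the formal positive charge. It is bonded to C2, a methylene end with the formal negative charge, and it is drawn with a double bond to C5, which bears a methyl group of its own. In the alkene, `C/[CH:9]=[CH:8]/OC(F)(F)F`, C9 bears a methyl group, and C8 bears an oxygen that carries a trifluoromethyl group.

The step drawn here, read from left to right, is a 1,3-dipolar cycloaddition of an azomethine ylide to an alkene.

Two bonds form, C5-C9 and C2-C8. C5-C9 links the two carbons that bear methyl groups; C2-C8 links the methylene end to the carbon bearing the oxygen. Together they close a ring of five atoms: N4, C2, C8, C9 and C5. In the same step, C5-N4 drops to a single bond, and C9-C8 drops to a single bond. In the product as drawn, N4 keeps its methyl group, C8 keeps the oxygen with its trifluoromethyl group, C5 and C9 each keep a methyl group, and C2 remains a methylene group of the ring. The formal charges on N4 and C2 are absent there. The path in the calculation is the endo one, with the methyl group of the alkene as the reference group.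

Now the path itself, from the reactant end to the product end. Unless something else is named, barriers are counted from the complex of the two partners and given in electronic energy, in the gas phase, at B3LYP-D3(BJ)/def2-SVP. Bond orders are Wiberg bond orders in the IAO basis. The path runs in one stage.

The atoms to watch are the pairs C5 with C9 and C2 with C8. 1% of the way along the stretch of the path in which the bonds change, the electronic energy at B3LYP-D3(BJ)/def2-SVP in the gas phase lies 2.5 kcal/mol above the complex of the two partners; C5-C9 measures 2.82 Å (bond order 0.07), C2-C8 measures 2.84 Å (0.07).

Where does the transition state lie? 37% of the stretch of the path in which the bonds change lies before the transition state. And how far have the bond changes come there? Judged by how far the bond changes have come at the transition state, 25% on average (under 40% early, over 60% late), the transition state is early; the per cent of the stretch says where it lies on the way, which is another measure.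

How high is that transition state? The calculation finds a 5.3 kcal/mol barrier above the complex of the two partners, in electronic energy at B3LYP-D3(BJ)/def2-SVP in the gas phase. Beside that stands a 6.8 kcal/mol barrier above the complex of the two partners, in electronic energy at ωB97M-V/def2-TZVP//B3LYP-D3(BJ)/def2-SVP in the gas phase.

The same two pairs of atoms, C5 with C9 and C2 with C8, are the ones to read again. 50% of the way along the stretch of the path in which the bonds change, the electronic energy at B3LYP-D3(BJ)/def2-SVP in the gas phase lies 3.2 kcal/mol above the complex of the two partners; C5-C9 measures 2.27 Å (bond order 0.44), C2-C8 measures 2.29 Å (0.43).

The point at 50% of that stretch is not the path's end: its energy stands 60.5 kcal/mol above the minimum at the product end of the path. The calculation gives a reaction energy of -57.3 kcal/mol between the minima at the two ends of the path, in electronic energy at B3LYP-D3(BJ)/def2-SVP in the gas phase.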